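The reactant `CC(=O)N(C)[C:6]1=[CH:1][CH2:5][O:7][C:9](=O)[CH2:8]1` is a six-membered unsaturated lactone. C6 carries the nitrogen of an N-methylacetamide group and is joined in the ring to C1 and to the methylene carbon C8. C8 sits next to the ester carbonyl carbon C9, and the ring oxygen O7 links C9 to the methylene carbon C5, which is bonded to C1. In the step `CC(=O)N(C)[C:6]1=[CH:1][CH2:5][O:7][C:9](=O)[CH2:8]1>>CC(=O)N(C)[C:6]([CH:1]=[CH2:5])=[CH2:8].O=[C:9]=[O:7]` the bond C8-C9 breaks and the bond C5-O7 breaks. C8-C6 rises to a double bond, C1-C5 rises to a double bond, O7-C9 rises to a double bond, and C6-C1 drops to a single bond. The products are the diene `[CH2:5]=[CH:1][C:6](=[CH2:8])N(C)C(C)=O`, which keeps the amide nitrogen on C6, and carbon dioxide, `O=C=O`.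

From the structures alone, the forecaster pictured a cyclic six-electron fragmentation of the ring. It reasoned that partial positive charge would build up on the allylic carbons, and that the nitrogen lone pair on C6 should stabilise it. The forecaster argued that cleaving two sigma bonds and straightening the departing fragment should still be costly, so that the donor would trim the barrier only somewhat. For the reaction energy, the forecaster reasoned that the strong bonding in carbon dioxide and the conjugation of the diene should outweigh the loss of the ester group and the ring. It thought that the release of energy should stay limited, since entropy was not counted.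

An energy now needs a convention: barriers are counted from the reactant at its lowest located minimum; unless something else is named they are given in electronic energy, in the gas phase, at ωB97M-V/def2-TZVP//B3LYP-D3(BJ)/def2-SVP. For the height of the saddle point, the blind forecast of 39.0 kcal/mol for the barrier in electronic energy above the reactant at its lowest located minimum at ωB97M-V/def2-TZVP//B3LYP-D3(BJ)/def2-SVP in the gas phase lies 0.4 kcal/mol over the calculated value and counts as a hit. The balance between the two sides comes next: the blind forecast of -10.0 kcal/mol for the reaction energy in electronic energy between the separate, relaxed molecules of the two sides at ωB97M-V/def2-TZVP//B3LYP-D3(BJ)/def2-SVP in the gas phase lies 11.0 kcal/mol under the calculated value. The same saddle point can be quoted with other functionals and basis sets: with the saddle point and the minima on both sides kept as optimised at B3LYP-D3(BJ)/def2-SVP, the barrier in electronic energy above the reactant at its lowest located minimum in the gas phase comes to 32.9 kcal/mol at B3LYP-D3(BJ)/def2-SVP, 31.9 kcal/mol at B3LYP-D3(BJ)/6-31G(d), 42.0 kcal/mol at M06-2X/6-31G(d), 37.9 kcal/mol at PBE0-D3(BJ)/def2-SVP and 38.6 kcal/mol at ωB97M-V/def2-TZVP. Each of these can be set against the level of the geometry itself. In electronic energy in the gas phase, the change from B3LYP-D3(BJ)/def2-SVP to B3LYP-D3(BJ)/6-31G(d)//B3LYP-D3(BJ)/def2-SVP moves the barrier, counted from the reactant at its lowest located minimum, by 1.0 kcal/mol, which counts as about the same. In electronic energy in the gas phase, the change from B3LYP-D3(BJ)/def2-SVP to PBE0-D3(BJ)/def2-SVP//B3LYP-D3(BJ)/def2-SVP raises the barrier, counted from the reactant at its lowest located minimum, by 5.0 kcal/mol. In electronic energy in the gas phase, the change from B3LYP-D3(BJ)/def2-SVP to M06-2X/6-31G(d)//B3LYP-D3(BJ)/def2-SVP raises the barrier, counted from the reactant at its lowest located minimum, by 9.1 kcal/mol.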